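`CC(C)[C:1]1=[CH:9][C:8](=O)[C@@H:3]1F`

Bonds to be made and broken, by label: C8-C3, C8-C9, C1-C3 and C9-C1, in `CC(C)[C:1]1=[CH:9][C:8](=O)[C@@H:3]1F>>CC(C)/[C:1]([CH:9]=[C:8]=O)=[CH:3]/F`. The step drawn here, read from left to right, is an electrocyclic ring opening of a cyclobutenone to a vinylketene.

Start with the reactant, `CC(C)[C:1]1=[CH:9][C:8](=O)[C@@H:3]1F`. Its four-membered ring runs C1, C9, C8, C3 and closes back onto C1. C1 and C9 share the ring's double bond. C1 carries the isopropyl group and no hydrogen, and C9 carries one hydrogen. C8 is the carbonyl carbon, with its oxygen outside the ring. C3 is the one saturated ring carbon: a stereocentre bearing a fluorine and a hydrogen, bonded to both C8 and C1.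

Now the changes, bond by bond. C8-C3 breaks, and that is the one connection lost in the step, which leaves the ring open. C8-C9 rises to a double bond. C1-C3 rises to a double bond. C9-C1 drops to a single bond. No atom pair that was apart in the reactant ends up bonded.

The product is `CC(C)/[C:1]([CH:9]=[C:8]=O)=[CH:3]/F`, an open chain. What is new in it is the ketene end: C8 now bears its oxygen and a double bond to C9, and has lost its link to C3. The other new feature is the alkene at C1-C3. C3 is now an alkene carbon with its fluorine and hydrogen, no longer a stereocentre, and that double bond is drawn with the fluorine and the isopropyl group on opposite sides.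

On geometries from B3LYP-D3(BJ)/def2-SVP throughout: electronic energies in the gas phase, with barriers from the reactant at its lowest located minimum. 35.7 kcal/mol at B3LYP-D3(BJ)/def2-SVP, 38.5 kcal/mol at ωB97M-V/def2-TZVP: this step's barrier moves by +2.8 kcal/mol between the two. Over 578 steps of the class, computed alike, that change has a median of +3.4 kcal/mol; its middle eight tenths run from +2.4 kcal/mol to +4.4 kcal/mol: this step lies inside that span. For a next step of this class computed alike: add the class's median to the barrier at B3LYP-D3(BJ)/def2-SVP and allow for 1.0 kcal/mol: so near the sum came to the barrier at ωB97M-V/def2-TZVP in eight of ten or more of these steps. For this step too the sum came within the allowance: 39.1 kcal/mol, 0.6 kcal/mol from its barrier at ωB97M-V/def2-TZVP.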